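Seeing `CC(=O)Oc1cccc[c:7]1[O:3]/[C:5](C)=[N:1]/C>>CC(=O)Oc1cccc[c:7]1[N:1](C)[C:5](C)=[O:3]`, the forecaster thought of the ring carbon C7 passing from O3 to N1. As drawn, from left to right, this step is a Chapman rearrangement.

What do the structures themselves say? On the left, O3 links C7 to C5, C5 carries a methyl group, and a double bond joins C5 to N1, which bears the other methyl group. On the right, N1 holds C7, C5 and that methyl group, and O3 is a carbonyl oxygen on C5. The bond C7-N1 forms and C7-O3 breaks in the same step, while O3-C5 rises to a double bond and C5-N1 drops to a single bond. The ester group on the ring carbon next to C7 stands unchanged on both sides.

By what path should the ring carbon move? The forecaster pictured one concerted passage in which N1 attacks C7 as O3 departs. It reasoned that C7, O3, C5 and N1 would form a tight cyclic array.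

What should that passage cost? The forecaster argued that the main cost would lie in the attacking and departing atoms having to share one ring carbon. It thought the ring had no strongly activating substituent placed to stabilise negative charge at C7. It judged that the ester group and the two methyl groups would bring only slight acceleration.

What should the two partial bonds at C7 look like? The forecaster reasoned that the cyclic array would force both to be fairly short. It expected the forming bond and the breaking bond to stay similar in length.

Where on the path should the transition state stand? The forecaster thought that bond making and bond breaking would be roughly balanced. It concluded that the large driving force and the cyclic constraint would leave the transition state central.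

Now to the energies. Unless something else is named, an energy here is a free energy (low modes after Grimme, 1 atm) at ωB97M-V/def2-TZVP on geometries from B3LYP-D3(BJ)/def2-SVP in the gas phase, and a barrier is counted from the reactant at its lowest located minimum. Across the step the calculation finds a reaction energy of -20.2 kcal/mol in free energy (low modes after Grimme, 1 atm) between the separate, relaxed molecules of the two sides at ωB97M-V/def2-TZVP//B3LYP-D3(BJ)/def2-SVP in the gas phase. How high is the climb? The step has a barrier of 38.6 kcal/mol in free energy (low modes after Grimme, 1 atm) above the reactant at its lowest located minimum at ωB97M-V/def2-TZVP//B3LYP-D3(BJ)/def2-SVP in the gas phase. The blind forecast of 42.0 kcal/mol for the barrier in free energy (low modes after Grimme, 1 atm) above the reactant at its lowest located minimum at ωB97M-V/def2-TZVP//B3LYP-D3(BJ)/def2-SVP in the gas phase lies 3.4 kcal/mol over the calculated value.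

What do the two bonds at C7 measure? The breaking bond starts from a C7-O3 distance of 1.38 Å at the reactant end of the path and reaches a C7-O3 distance of 1.67 Å at the transition state. The forecast of 1.85 Å for C7-O3 is 0.18 Å longer than the calculated value. The forming bond stands at a C7-N1 distance of 1.80 Å. The forecast of 2.05 Å for C7-N1 is 0.25 Å longer than the calculated value. Its end point is a C7-N1 distance of 1.42 Å at the product end of the path.

How does charge move among the reacting atoms? Bond orders are Wiberg bond orders in the IAO basis and charges are IAO charges, at B3LYP-D3(BJ)/def2-SVP. The path has a charge of -0.33 e on N1 at the reactant end of the path and a charge of -0.21 e on N1 at the transition state. Beside these stand a charge of -0.32 e on O3 at the reactant end of the path and a charge of -0.39 e on O3 at the transition state. For the migrating carbon come a charge of 0.19 e on C7 at the reactant end of the path and a charge of 0.22 e on C7 at the transition state.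

How far have the bonds come at the saddle point? The computed structure has C7-N1 with a bond order of 0.53 and C7-O3 with a bond order of 0.60. Around C5 stand O3-C5 with a bond order of 1.25 and C5-N1 with a bond order of 1.57. C7-N1 has covered 52% of the way to its product bond order, and C7-O3 has covered 39% of the way to its product bond order. The two forming and breaking bonds have made 46% of their change in bond order on average. The step shows a synchronicity of 0.86 at the transition state. Along the path the bonds change in one stage. The blind forecast that the transition state would be central holds: the transition state is central.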